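The bonds at stake in `CCOc1cn[c:6]([O:2]/[CH:5]=[N:7]/C)nc1>>CCOc1cn[c:6]([N:7](C)[CH:5]=[O:2])nc1` are C6-N7, which has to form, and C6-O2, which has to break. The step drawn here, read from left to right, is a Chapman rearrangement.

On the left, oxygen O2 stands on ring carbon C6, and C6 lies between the two ring nitrogens of a six-membered ring. O2 is joined to C5, and C5 carries a double bond to N7, which bears a methyl group. On the right, N7 stands on C6 and bears both the methyl group and C5, while C5 is now a formyl carbon with a double bond to O2. So O2-C5 rises to a double bond and C5-N7 drops to a single bond. The ethoxy group is drawn alike on both sides.

The saddle point and the minima on both sides were optimised at B3LYP-D3(BJ)/def2-SVP, and each further level is a single-point energy on those optimised structures. Three questions stand open. How high is the barrier at each level? What reaction energy does each level give? How far does each barrier lie from the value at the geometry's own level?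

The level is B3LYP-D3(BJ)/def2-SVP in the gas phase, the energies are given in electronic energy and a barrier is counted from the reactant at its lowest located minimum, unless something else is named. At the saddle point as optimised, the step faces a 37.6 kcal/mol barrier in electronic energy above the reactant at its lowest located minimum at B3LYP-D3(BJ)/def2-SVP in the gas phase. One single point keeps the functional of the optimisation and changes the basis set; the step there faces a 38.1 kcal/mol barrier in electronic energy above the reactant at its lowest located minimum at B3LYP-D3(BJ)/6-31G(d)//B3LYP-D3(BJ)/def2-SVP in the gas phase. Two further levels share a functional and differ in basis set. One member of that pair comes with a 38.5 kcal/mol barrier in electronic energy above the reactant at its lowest located minimum at ωB97X-D/def2-SVP//B3LYP-D3(BJ)/def2-SVP in the gas phase. Its partner comes with a 38.7 kcal/mol barrier in electronic energy above the reactant at its lowest located minimum at ωB97X-D/6-311+G(d,p)//B3LYP-D3(BJ)/def2-SVP in the gas phase. The remaining level brings both another functional and another basis set, and the calculation there arrives at a 41.8 kcal/mol barrier in electronic energy above the reactant at its lowest located minimum at M06-2X/def2-TZVP//B3LYP-D3(BJ)/def2-SVP in the gas phase.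

Now the two ends of the path. The optimised minima carry a reaction energy of -27.3 kcal/mol in electronic energy between the reactant and the product, each at its lowest located minimum at B3LYP-D3(BJ)/def2-SVP in the gas phase. The next single point comes with a reaction energy of -25.3 kcal/mol in electronic energy between the reactant and the product, each at its lowest located minimum at B3LYP-D3(BJ)/6-31G(d)//B3LYP-D3(BJ)/def2-SVP in the gas phase. The pair that differs in basis set has a reaction energy of -27.9 kcal/mol in electronic energy between the reactant and the product, each at its lowest located minimum at ωB97X-D/def2-SVP//B3LYP-D3(BJ)/def2-SVP in the gas phase on the one hand. On the other, it has a reaction energy of -26.0 kcal/mol in electronic energy between the reactant and the product, each at its lowest located minimum at ωB97X-D/6-311+G(d,p)//B3LYP-D3(BJ)/def2-SVP in the gas phase. The remaining level closes the series with a reaction energy of -23.2 kcal/mol in electronic energy between the reactant and the product, each at its lowest located minimum at M06-2X/def2-TZVP//B3LYP-D3(BJ)/def2-SVP in the gas phase.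

That leaves the third question, taken in the same order of levels. For the change of basis set alone, from B3LYP-D3(BJ)/def2-SVP to B3LYP-D3(BJ)/6-31G(d)//B3LYP-D3(BJ)/def2-SVP the barrier, counted from the reactant at its lowest located minimum, moves by 0.5 kcal/mol: the two values count as about the same; both barriers are in electronic energy in the gas phase. Turning to the pair, from B3LYP-D3(BJ)/def2-SVP to ωB97X-D/def2-SVP//B3LYP-D3(BJ)/def2-SVP the barrier, counted from the reactant at its lowest located minimum, moves by 0.9 kcal/mol: the two values count as about the same; both barriers are in electronic energy in the gas phase. For its partner, from B3LYP-D3(BJ)/def2-SVP to ωB97X-D/6-311+G(d,p)//B3LYP-D3(BJ)/def2-SVP the barrier, counted from the reactant at its lowest located minimum, rises by 1.1 kcal/mol; both barriers are in electronic energy in the gas phase. Finally, from B3LYP-D3(BJ)/def2-SVP to M06-2X/def2-TZVP//B3LYP-D3(BJ)/def2-SVP the barrier, counted from the reactant at its lowest located minimum, rises by 4.2 kcal/mol; both barriers are in electronic energy in the gas phase.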